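`Oc1[nH]c[n:3][cH:5]1`

You have two bonds to keep in view, N3-H5, which has to be made, and C5-H5, which has to be broken, and you can find both in this reaction: `Oc1[nH]c[n:3][cH:5]1>>Oc1[nH][cH+][nH:3][c-:5]1`. The bonds that change in this step: a hydrogen-nitrogen bond forms and a carbon-hydrogen bond breaks; the members of its class, steps that start from one molecule, drawn from two public data sets and recomputed here, share this pattern. The class takes in which changing bonds share an atom and leaves out all else in a structure; in size the members go up to 9 non-hydrogen atoms.

What is the reactant? It is an imidazole, a five-membered ring of three carbons and two nitrogens, with a hydroxyl group on one of the ring carbons. No atom in it carries a formal charge. Where do the two nitrogens stand? They are one carbon apart, and that carbon bears one hydrogen. One of them bears a hydrogen of its own and is bonded to the carbon with the hydroxyl group. The other is N3, and in the reactant N3 bears no hydrogen. Now look at C5. It bears H5, and its two ring neighbours are N3 and the carbon with the hydroxyl group. Where does H5 have to end up? On N3, and N3 and C5 lie side by side in the ring, with no atom between them.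

What is new in the product? N3 bears the former H5, which gives the ring a hydrogen on each nitrogen. C5 bears no hydrogen and has a formal negative charge. The carbon between the two nitrogens has a formal positive charge, and both charged carbons are ring neighbours of N3.

B3LYP-D3(BJ)/def2-SVP for energies, geometries and harmonic frequencies alike, an ideal gas at 298.15 K and 1 atm; in this class one molecule passes through the saddle point, and barriers count from the minimum at the reactant end of the path. To reach a free energy of activation the electronic barrier is corrected for zero-point energy, for thermal enthalpy and, through minus the temperature times its change, for entropy. The electronic barrier of this step, 83.6 kcal/mol, becomes 79.8 kcal/mol in free energy: the correction amounts to -3.8 kcal/mol. Counted over 197 of the class's steps, the correction has a median of -3.7 kcal/mol; the middle four fifths reach from -4.4 kcal/mol to -3.0 kcal/mol; the step told here lies inside that range. Taking 3.7 kcal/mol off the electronic barrier of each of these steps gave the one in free energy to within 0.7 kcal/mol in at least four cases in five: the margin to keep. Here: 79.9 kcal/mol with the median correction, 79.8 kcal/mol by the calculation: 0.1 kcal/mol apart, inside the margin.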